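Right: structures before anything else. In `[CH:6]#[N+:4][O-:7]` C6 carries one hydrogen and nothing else. It is triply bonded to N4, and N4 holds O7. The formal plus charge sits on N4, the formal minus charge on O7. In `C/[CH:3]=[N:5]/c1ccccc1` C3 carries a methyl group and one hydrogen. It is doubly bonded to N5, and N5 carries a phenyl ring. Neither atom has a formal charge. So I have a terminal carbon and a terminal oxygen on one partner, and a carbon and a nitrogen on the other.

The whole step is drawn as `[CH:6]#[N+:4][O-:7].C/[CH:3]=[N:5]/c1ccccc1>>C[C@@H:3]1[O:7][N:4]=[CH:6][N:5]1c1ccccc1`. As drawn, from left to right, this step is a 1,3-dipolar cycloaddition of a nitrile oxide to an imine.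

I read the product side atom by atom. The product `C[C@@H:3]1[O:7][N:4]=[CH:6][N:5]1c1ccccc1` holds a ring of five atoms. Going round it, I meet C3, O7, N4, C6 and N5. C3 keeps its methyl group and its hydrogen, N5 keeps its phenyl ring, and C6 keeps its hydrogen. No formal charge is left. Two bonds form: C6-N5 and O7-C3. As drawn, N5-C3 drops to a single bond and C6-N4 drops to a double bond. That is my list of changes, and I stick to it.

Now I want numbers. My convention from here on: unless something else is named, an energy here is an electronic energy at B3LYP-D3(BJ)/def2-SVP in the gas phase, and a barrier is counted from the complex of the two partners. For the bonds, the bond orders are of Wiberg's kind, in the IAO basis.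

I look at C6-N5 and O7-C3. At 2% of the stretch of the path in which the bonds change the electronic energy at B3LYP-D3(BJ)/def2-SVP in the gas phase is 9.5 kcal/mol above the complex of the two partners, with C6-N5 at 2.36 Å (bond order 0.09), O7-C3 at 2.65 Å (0.05).

How high is the climb to the transition state? The calculation gives a 15.2 kcal/mol barrier in electronic energy above the complex of the two partners at B3LYP-D3(BJ)/def2-SVP in the gas phase. Right beside it stands a 17.4 kcal/mol barrier in electronic energy above the complex of the two partners at ωB97M-V/def2-TZVP//B3LYP-D3(BJ)/def2-SVP in the gas phase.

Where on the path does the transition state lie? The transition state lies at 20% of the stretch of the path in which the bonds change. How far have the two forming bonds come at that point? The two forming bonds have made 24% of their change in bond order at the transition state, on average: by that measure (under 40% early, over 60% late) it is early; where it lies on the way, in per cent of the stretch, is another measure.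

Do C6-N5 and O7-C3 change together or one after the other? Along the path C6-N5 changes before O7-C3. At what point of the stretch is each of them half changed? C6-N5 is half changed at 28% of the stretch of the path in which the bonds change, and O7-C3 is half changed at 56% of that stretch. The path runs in two stages through a single transition state, with no minimum between them.

Now I look again at C6-N5 and O7-C3. At 99% of the stretch of the path in which the bonds change the electronic energy at B3LYP-D3(BJ)/def2-SVP in the gas phase is 27.0 kcal/mol below the complex of the two partners, with C6-N5 at 1.42 Å (bond order 1.05), O7-C3 at 1.44 Å (0.91). At 99% of that stretch the path is not yet at its end: the energy there lies 6.8 kcal/mol above the minimum at the product end of the path. The step comes out at a -33.8 kcal/mol reaction energy in electronic energy between the minima at the two ends of the path at B3LYP-D3(BJ)/def2-SVP in the gas phase.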